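What would somebody think on seeing only `[H]/N=[CH:6]\[O:8][CH:1](C)/[CH:2]=N\[H]>>C[CH:1]=[O:8].[H]/N=[CH:6]\[CH:2]=N/[H]`? The forecaster pictured the formimidoyl carbon moving from the oxygen to the imine carbon in one motion. It reasoned that the four reacting atoms would close a small ring at the transition state.

What do the drawn structures say for themselves? In the reactant `[H]/N=[CH:6]\[O:8][CH:1](C)/[CH:2]=N\[H]`, C6 is bonded to O8, O8 to C1, and C1 to C2. In the products `C[CH:1]=[O:8]` and `[H]/N=[CH:6]\[CH:2]=N/[H]`, C6 is bonded to C2. So C6-C2 forms, C1-C2 breaks and O8-C6 breaks. C1-O8, drawn single in the reactant, rises to a double bond in the aldehyde. The atoms C6, O8, C1 and C2 make up a ring of four.

How high did the forecaster put the barrier? The forecaster argued that a ring of four atoms would give poor orbital overlap. It reasoned that C6 would have to slide past the oxygen while the new carbonyl group would have little of its double-bond character. A barrier above that of a pericyclic step with a roomier ring was expected.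

How long would the changing bonds be? The forecaster thought that the methyl group on C1 would steady positive character growing there as C1-C2 stretches. It reasoned that the imine nitrogen next to C2 would spread the charge arriving at C2. The breaking of C1-C2 should therefore be somewhat advanced, and the forming C6-C2 contact was expected to be the longer of the two.

Where would the transition state lie? The forecaster judged that the energies of the two sides would be roughly balanced, so that neither side would pull the geometry toward itself. With comparable bond orders in the forming and the breaking carbon-carbon bond, it expected a central transition state.

What does the saddle point look like in the calculation? Its geometry has C6-C2 at 1.94 Å and C1-C2 at 2.00 Å and O8-C6 at 1.85 Å at the transition state. On the two carbon-carbon distances: C1-C2 at the transition state, 2.00 Å, is longer than C6-C2, 1.94 Å. The forecaster's guess that the forming contact would be the longer of the two does not hold.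

How much bonding is there in the ring? A word on terms: by bond order is meant the Wiberg bond order in the IAO basis, by charge the IAO charge, at B3LYP-D3(BJ)/def2-SVP on the data set's geometries. The calculation gives a bond order of 0.42 for C6-C2 at the transition state, and a bond order of 1.26 for C1-O8. For the two breaking bonds, the bond order of C1-C2 at the transition state, 0.40, and that of O8-C6, 0.38, are about the same. On how far each has changed: C6-C2 has made 41% of its change in bond order at the transition state, and O8-C6 has made 65% of its change in bond order. Over the ring as a whole, the three forming and breaking bonds have made 55% of their change in bond order on average, and the calculation gives a synchronicity of 0.88 at the transition state.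

How high is the barrier? For what comes next, unless something else is named, an energy here is an electronic energy at B3LYP-D3/TZVP in the gas phase, and a barrier is counted from the reactant as the data set optimised it on its own. The RGD1 data set gives the energies, at B3LYP-D3/TZVP; ours, on the set's geometries, are the bond orders and charges, at B3LYP-D3(BJ)/def2-SVP; the set assigned the saddle point to this reaction with a trained classifier, and it reports no path followed from it at a DFT level. The calculation gives a barrier of 91.1 kcal/mol in electronic energy at B3LYP-D3/TZVP in the gas phase (above the reactant as the data set optimised it on its own). Between the two sides it gives a 14.5 kcal/mol reaction energy in electronic energy at B3LYP-D3/TZVP in the gas phase (between the molecules of the two sides, each as the data set optimised it on its own). At this level, the calculation puts the separate products further uphill than the rough balance that was forecast. For the back reaction it gives a reverse barrier of 76.6 kcal/mol in electronic energy at B3LYP-D3/TZVP in the gas phase (above the separate products, each as the data set optimised it on its own).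

What became of each item? On the barrier: the blind forecast of 46.0 kcal/mol for the barrier in electronic energy at B3LYP-D3/TZVP in the gas phase (above the reactant as the data set optimised it on its own) lies 45.1 kcal/mol under the calculated value. On the forming bond: the blind forecast of 2.15 Å for C6-C2 at the transition state is 0.21 Å longer than the calculated value. On the breaking carbon-carbon bond: the forecast of 2.05 Å for C1-C2 is 0.05 Å longer than the calculated value and counts as a hit. On the position of the saddle point: the blind forecast that the transition state would be central holds: this is a central transition state.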